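Start with the bonds that have to be made and broken, and read them off the labels of the reaction as drawn: `COC(OC)/[C:8]([CH:6]=[CH2:1])=[CH:5]/[C:7](C)=[C:3]=O>>COC(OC)[C:8]1=[CH:6][CH2:1][C:3](=O)[C:7](C)=[CH:5]1`. What is made? C3-C1 forms, and that is the one new bond. What is broken? Nothing breaks outright, yet you can see the double bonds change places. C3-C7 drops to a single bond, C5-C8 drops to a single bond, and C6-C1 drops to a single bond. C7-C5 rises to a double bond, and C8-C6 rises to a double bond. As drawn, from left to right, this step is a six-electron ring closure of a dienylketene to a cyclohexa-2,4-dienone.

Now a question for you: how high is the barrier? And once you have a number, which kind of energy is it, and from which starting point is it counted? Let us fix the convention. Unless something else is named, an energy here is an electronic energy at ωB97M-V/def2-TZVP on geometries from B3LYP-D3(BJ)/def2-SVP in the gas phase, and a barrier is counted from the reactant at its lowest located minimum. Here the saddle point stands at a 10.1 kcal/mol barrier in electronic energy above the reactant at its lowest located minimum at ωB97M-V/def2-TZVP//B3LYP-D3(BJ)/def2-SVP in the gas phase.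

Now go from one kind of energy to the next. Zero-point energy is the vibrational energy that a molecule keeps even at absolute zero. With that term included, you read a 9.8 kcal/mol barrier in electronic energy with zero-point energy above the reactant at its lowest located minimum at ωB97M-V/def2-TZVP//B3LYP-D3(BJ)/def2-SVP in the gas phase. What about enthalpy? The calculation puts the saddle point at a 9.2 kcal/mol barrier in enthalpy above the reactant at its lowest located minimum at ωB97M-V/def2-TZVP//B3LYP-D3(BJ)/def2-SVP in the gas phase. Free energy comes next, and you find a 10.9 kcal/mol barrier in free energy (harmonic, 1 atm) above the reactant at its lowest located minimum at ωB97M-V/def2-TZVP//B3LYP-D3(BJ)/def2-SVP in the gas phase. Change the standard state, and you have a 10.9 kcal/mol barrier in free energy (harmonic, 1 M) above the reactant at its lowest located minimum at ωB97M-V/def2-TZVP//B3LYP-D3(BJ)/def2-SVP in the gas phase. Then change the treatment of the low modes, and the saddle point stands at a 10.6 kcal/mol barrier in free energy (low modes after Grimme, 1 atm) above the reactant at its lowest located minimum at ωB97M-V/def2-TZVP//B3LYP-D3(BJ)/def2-SVP in the gas phase. Change the standard state once again, and you arrive at a 10.6 kcal/mol barrier in free energy (low modes after Grimme, 1 M) above the reactant at its lowest located minimum at ωB97M-V/def2-TZVP//B3LYP-D3(BJ)/def2-SVP in the gas phase.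

And the starting point? All of these count from the reactant at its lowest located minimum. The minimum at the reactant end of the path is a starting point of its own, and from there you have a 9.6 kcal/mol barrier in electronic energy above the minimum at the reactant end of the path at ωB97M-V/def2-TZVP//B3LYP-D3(BJ)/def2-SVP in the gas phase.

Where does the step lead? The step has a reaction energy of -33.2 kcal/mol in electronic energy between the minima at the two ends of the path at ωB97M-V/def2-TZVP//B3LYP-D3(BJ)/def2-SVP in the gas phase. The path also shows a reaction energy of -33.2 kcal/mol in electronic energy between the minima at the two ends of the path at B3LYP-D3(BJ)/def2-SVP in the gas phase.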